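`O=Cc1cccc[c:1]1[N+:3]#[C-:5]`

One bond to make, C1-C5, and one to break, C1-N3: that is what the drawing `O=Cc1cccc[c:1]1[N+:3]#[C-:5]>>O=Cc1cccc[c:1]1[C:5]#[N:3]` asks of its atoms.

The step drawn here, read from left to right, is a rearrangement of an isocyanide to a nitrile.

What is the molecule on the left? It is a benzaldehyde: a six-membered benzene ring with a formyl group on one carbon and an isocyano group on the neighbouring ring carbon, C1. The isocyano group is attached to the ring through its nitrogen, N3, and ends in its carbon, C5.

How are the formal charges drawn on that group? N3 carries a formal plus charge and C5 a formal minus charge, with a triple bond between these two atoms. The charges cancel, and the molecule as a whole is neutral.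

What is the molecule on the right? It is a benzaldehyde as well, now with a cyano group on C1. This group is attached to the ring through its carbon, C5, and its nitrogen, N3, is the end atom.

What becomes of the formal charges on the right? They are gone: the drawing puts no formal charge on C5 or on N3.

Which atom stays in place at the ring? That atom is C1, the one ring carbon with a bond that changes: its partner outside the ring is N3 on the left and C5 on the right.

A single level serves throughout, B3LYP-D3(BJ)/def2-SVP in the gas phase, for geometries and harmonic frequencies too; a reaction energy here is the product side's energy less the reactant side's, taken between the reactant and the product, each at its lowest located minimum; in this class one molecule becomes another; 298.15 K, every species an ideal gas at 1 atm. This step's reaction energy: -19.3 kcal/mol in electronic energy, -18.9 kcal/mol in free energy; the correction is +0.4 kcal/mol. The entropy term alone comes to +0.1 kcal/mol: as many molecules leave as entered, and what changes is mostly vibration; the rest of the correction, +0.3 kcal/mol, is zero-point energy and thermal enthalpy. For the 14,077 computed steps of whatever class in which one molecule becomes another, the largest with 26 non-hydrogen atoms, the corrections have their median at 0.0 kcal/mol; -1.7 kcal/mol to +2.8 kcal/mol holds four in five; so a step of no known class is estimated by its electronic reaction energy unchanged, with 2.8 kcal/mol as the margin. Counting this class alone, 192 steps give a median correction of +0.4 kcal/mol, four in five between +0.1 kcal/mol and +0.5 kcal/mol; the step told here stands inside that range. With the class known, add 0.4 kcal/mol to a further step's electronic reaction energy to get the one in free energy, with a margin of 0.3 kcal/mol, as far as that range reaches from the median; what the margin covers is the correction's spread, not the error of a reaction energy. Here the rule by the count of molecules leaves -19.3 kcal/mol as it stands, and the calculation gives -18.9 kcal/mol: a gap of 0.4 kcal/mol, inside that rule's margin of 2.8 kcal/mol. With the class's median, -19.3 kcal/mol plus 0.4 kcal/mol, the estimate for this step, -18.9 kcal/mol, meets the computed value to the tenth; on this step the class's rule is the closer of the two.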